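Bonds to make, bonds to break: which are they in `COC(=O)CC[C:5](C)=[O+:4][BH3-:9]>>COC(=O)CC[C@H:5](C)[O:4][BH2:9]`? The step drawn here, read from left to right, is a hydride shift from boron to carbon in the Lewis adduct of a borane and a carbonyl compound. H9-C5 is the bond you have to make and B9-H9 the bond you have to break, and both belong to the same hydrogen, H9. What is the molecule on the left? It is a keto ester: a methyl ester whose chain carries a ketone, with two methylene groups between the ester group and the ketone carbon C5. The ketone oxygen O4 is bound to the boron B9, and that contact makes the molecule an adduct. What do you see at the reacting atoms? C5-O4 is drawn as a double bond, O4 bears a formal positive charge, B9 bears a formal negative charge, and three hydrogens stand on B9, H9 among them. Now, what is the molecule on the right? It is an alkoxyborane, a single neutral molecule in which the former ketone carbon bears H9 and C5-O4 drops to a single bond. Two hydrogens stand on B9, which has three bonds in all. Does anything new appear at C5? Yes: C5 is a stereocentre on the right, drawn as one configuration, and both formal charges are gone.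

In this class one molecule becomes another; the two reaction energies told here are taken between the reactant and the product, each at its lowest located minimum, as the product side's energy less the reactant side's; energies, geometries and harmonic frequencies alike come from B3LYP-D3(BJ)/def2-SVP, gas phase; free energies are for ideal gases at 298.15 K, each species at 1 atm. This step's reaction energy is -31.6 kcal/mol in electronic energy and -27.0 kcal/mol in free energy: a correction of +4.6 kcal/mol. By itself the entropy term is +2.0 kcal/mol: no molecule is gained or lost, so little free motion is traded for vibration or back; the remaining +2.6 kcal/mol of the correction comes from zero-point energy and thermal enthalpy. Whatever the class, over 14,077 computed steps in which one molecule becomes another, the largest with 26 non-hydrogen atoms, the corrections have their median at 0.0 kcal/mol; -1.7 kcal/mol to +2.8 kcal/mol holds four in five; so a step of no known class is estimated by its electronic reaction energy unchanged, with 2.8 kcal/mol as the margin. Narrowed to this class (253 counted steps) the median correction is +2.8 kcal/mol and four in five fall between +1.7 kcal/mol and +3.7 kcal/mol; this step lies over that range. On a further step of the class the estimate of the reaction energy in free energy is its electronic reaction energy plus 2.8 kcal/mol, give or take 1.1 kcal/mol, as far as that range reaches from the median; a margin here is on the correction alone, not on the reaction energy's own accuracy. This step by the coarser rule: -31.6 kcal/mol unchanged, against -27.0 kcal/mol from the calculation, a gap of 4.6 kcal/mol, outside that rule's margin of 2.8 kcal/mol. By the class's median, -31.6 kcal/mol plus 2.8 kcal/mol, the estimate for this step is -28.8 kcal/mol: a gap of 1.8 kcal/mol to the computed -27.0 kcal/mol, outside the class's margin of 1.1 kcal/mol; of the two the class's rule lands nearer.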